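Student: When somebody quotes the barrier of this cycloaddition, which number do they mean?

Start with the structures. The diene `[CH2:9]=[CH:5][C:8](=[CH2:2])C1CC1` carries a cyclopropyl ring on C8, an inner carbon, while its two ends C2 and C9 are plain methylene groups. In the alkene `N#C/[CH:6]=[CH:3]/Cl`, C6 bears the cyano group and C3 bears the chlorine. The bonds C2-C6 and C9-C3 form, and a six-membered ring closes to give `N#C[C@@H]1CC(C2CC2)=CC[C@H]1Cl`. The transition state is the exo one, and its reacting atoms form a ring of six atoms.

From the structures alone, the forecaster reasoned that the cyano group would ease the approach compared with a bare alkene. It thought that the chlorine would help only weakly. The forecaster assumed that the cyclopropyl group would act as a mild donor on the diene. It also expected a cost for bringing the diene into its cisoid shape. For the reaction energy, the forecaster reasoned that trading two pi bonds for two sigma bonds should release much energy, and it expected the neighbouring cyano and chloro groups to take a little of that away.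

Now a convention is needed: the level is ωB97M-V/def2-TZVP//B3LYP-D3(BJ)/def2-SVP in the gas phase and the energies are given in electronic energy, unless something else is named; a barrier is counted from the separated molecules. In that convention the saddle point stands as a 19.2 kcal/mol barrier in electronic energy above the separated molecules at ωB97M-V/def2-TZVP//B3LYP-D3(BJ)/def2-SVP in the gas phase. On this height, the blind forecast of 21.5 kcal/mol for the barrier in electronic energy above the separated molecules at ωB97M-V/def2-TZVP//B3LYP-D3(BJ)/def2-SVP in the gas phase came out 2.3 kcal/mol too high. The blind forecast of -38.0 kcal/mol for the reaction energy in electronic energy between the separate, relaxed molecules of the two sides at ωB97M-V/def2-TZVP//B3LYP-D3(BJ)/def2-SVP in the gas phase came out 12.8 kcal/mol too high.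

The same saddle point can be quoted in other kinds of energy. As the next kind, going from electronic energy to electronic energy with zero-point energy at B3LYP-D3(BJ)/def2-SVP in the gas phase raises the barrier, counted from the separated molecules, by 1.7 kcal/mol. The enthalpy of activation is the heat content of the transition state minus that of the reactants, thermal energy included. For it, going from electronic energy to enthalpy at B3LYP-D3(BJ)/def2-SVP in the gas phase moves the barrier, counted from the separated molecules, by 0.9 kcal/mol, which counts as about the same. Going from electronic energy to free energy (harmonic, 1 atm) at B3LYP-D3(BJ)/def2-SVP in the gas phase raises the barrier, counted from the separated molecules, by 14.8 kcal/mol. With the low modes treated after Grimme, the calculation gives a 34.6 kcal/mol barrier in free energy (low modes after Grimme, 1 atm) above the separated molecules at ωB97M-V/def2-TZVP//B3LYP-D3(BJ)/def2-SVP in the gas phase. Changing the standard state as well leaves a 32.7 kcal/mol barrier in free energy (low modes after Grimme, 1 M) above the separated molecules at ωB97M-V/def2-TZVP//B3LYP-D3(BJ)/def2-SVP in the gas phase.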